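The forecaster saw the drawn structures and the bonds that change, and it saw no computed number. The reaction as drawn is `c1ccc(C[C@H]2CCC3(CCN(c4ncnc5[nH]cnc45)CC3)[N@+:1]([CH2:6][CH:5]=[CH2:8])([O-:3])C2)cc1>>c1(N2CCC3(CC2)[N:1]([O:3][CH2:8][CH:5]=[CH2:6])C[C@H](CC3)Cc2ccccc2)c2nc[nH]c2ncn1`.

Read left to right, the step is a [2,3]-sigmatropic shift of an N-allyl amine oxide.

What do the structures themselves show? In the reactant, N1 carries a formal positive charge and O3 a formal negative charge. N1 lies in a ring and is bonded to a spiro carbon, a ring methylene, O3 and the allyl carbon C6. C8-O3 forms and C6-N1 breaks. C8-C5 becomes a single bond, and C5-C6 becomes a double bond.

How high should the barrier be? The forecaster argued that the step should be strongly exothermic because charge separation would be lost. It expected this to lower the barrier. It reasoned that the oxide oxygen should be highly nucleophilic in the gas phase, and that this should also favour a low barrier. The forecaster thought that disrupting an alkene pi bond and a carbon-nitrogen bond should cost some energy. It expected the benzyl group and the purine-like ring to act only as spectators.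

How long should the two changing bonds be at the transition state? The forecaster reasoned that an exothermic step should have an early transition state. It argued that the bond from the charged nitrogen to C6 should be weak and should stretch readily. It expected the forming bond to C8 to remain long.

What are the energies? On this question, the scale is gas-phase electronic energy, from the path's first minimum. Both energies and geometries come from the neural network potential OrbMol v2. The step comes with a reaction energy of -14.7 kcal/mol, between the minima at either end. The computation gives a barrier of 20.7 kcal/mol. The blind guess of 14.0 kcal/mol for the barrier was 6.7 kcal/mol too low. A single initial conformer stands behind the barrier.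

What do the bonds look like at the saddle point? GFN2-xTB gave the Wiberg bond orders. The computed structure carries a bond order of 0.45 for C8-O3 in the transition structure beside a bond order of 0.39 for C6-N1. The allyl carbons show a bond order of 1.46 for C5-C6 and a bond order of 1.42 for C8-C5.

And the distances? For the breaking bond, the optimised structures have C6-N1 at 1.52 Å at the reactant end against a C6-N1 distance of 1.97 Å at the saddle. The forecast of 2.00 Å for C6-N1 proved 0.03 Å too long. For the forming bond, the structures have C8-O3 of length 1.42 Å at the path's product end against a C8-O3 distance of 1.92 Å at the transition state. The guess of 2.10 Å for C8-O3 ended up 0.18 Å too long. The potential aims to copy ωB97M-V/def2-TZVPD. A fit to DFT on related steps lowered the energy of the saddle point by three tenths of a kcal/mol.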